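The bonds at issue in `FC(F)(F)[C:3]1=[C:9](C(F)(F)F)[C@@:1]2(c3ccco3)O[C@@H:4]1[CH:8]=[CH:2]2>>FC(F)(F)[c:3]1[c:9](C(F)(F)F)[c:1](-c2ccco2)o[cH:4]1.[CH:2]#[CH:8]` run between the labelled atoms C1-C2, C4-C8, C1-C9, C3-C4, C8-C2 and C9-C3. The step drawn here, read from left to right, is a retro-Diels-Alder loss of an alkyne from a 7-oxanorbornadiene to a furan.

In the reactant, C1 and C4 are the bridgehead carbons, and three bridges link them: a single oxygen atom, the pair C2 and C8, and the pair C9 and C3. Each bridge of two carbons holds one double bond. C9 and C3 each carry a trifluoromethyl group, and C2 and C8 each carry one hydrogen. C4 carries one hydrogen as well. C1 has no hydrogen; it carries a furyl ring, attached through the ring carbon next to that ring's oxygen. The bonds of this furyl ring stand outside the list of those that change.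

Two bonds break: C1-C2 and C4-C8. These are the two single bonds that tie the bridge of C2 and C8 to the bridgeheads. The bonds from C1 and C4 to the bridging oxygen stay in place, and no bond forms between atoms that were apart. The remaining changes are changes of order between atoms already joined. C8-C2 rises to a triple bond. C1-C9 rises to a double bond, C3-C4 rises to a double bond, and C9-C3 drops to a single bond.

The product side holds two molecules. One is acetylene, made of C2 and C8 with their hydrogens. The other holds a new five-membered furan ring of the bridging oxygen with C1, C9, C3 and C4, in which C1 carries the furyl ring, C9 and C3 their trifluoromethyl groups, and C4 its hydrogen.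

Counted from the reactant at its lowest located minimum: electronic energies, gas phase, geometries from B3LYP-D3(BJ)/def2-SVP throughout. Between B3LYP-D3(BJ)/def2-SVP and B3LYP-D3(BJ)/def2-TZVP this step's barrier moves by -1.3 kcal/mol: from 33.7 kcal/mol to 32.4 kcal/mol. The 153 steps of its class computed alike show -1.6 kcal/mol in the median for that change, eight of ten between -2.4 kcal/mol and -1.2 kcal/mol: this step lies inside that span. Add the class's median to a barrier at B3LYP-D3(BJ)/def2-SVP: in eight of ten or more of these steps the sum lay within 0.8 kcal/mol of the barrier at B3LYP-D3(BJ)/def2-TZVP; on a next step of the class allow for as much. For this step too the sum came within the allowance: 32.1 kcal/mol, 0.3 kcal/mol from its barrier at B3LYP-D3(BJ)/def2-TZVP. This step's barrier is better taken from ωB97M-V/def2-TZVP, which on the same geometries gives 39.9 kcal/mol.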